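What does the barrier of this aldehyde reduction do when the 3-furyl group is exchanged for a methoxymethyl group?

Good question, and the drawing is the place to start. The 3-furyl member runs as `COC[NH2+:9][BH3-:6].c1cc(C[CH:2]=[O:3])co1>>COC[NH:9][BH2:6].c1cc(C[CH2:2][OH:3])co1`, and the methoxymethyl member as `COC[NH2+:9][BH3-:6].COCC[CH:2]=[O:3]>>COC[NH:9][BH2:6].COCC[CH2:2][OH:3]`. On one side stands `[BH3-:6][NH2+:9]COC`, where N9 carries H9 and is bonded to B6, and B6 carries H6. On the other side stands an aldehyde, `[O:3]=[CH:2]Cc1ccoc1` or `COCC[CH:2]=[O:3]`, with O3 double-bonded to C2. C2 carries a methylene group, and the varied group sits on that methylene. It stands on no reacting atom, and one carbon lies between it and C2. In each member H9-O3 and H6-C2 form, while H9-N9 and B6-H6 break, and C2-O3 drops to a single bond.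

Someone who saw only these structures made a blind forecast. The forecaster reasoned that the methylene would insulate each group from the carbonyl, and that both groups should act on C2 to a comparable degree. It thought the difference should come from a contact at the transition state. The forecaster expected the ether oxygen of the methoxymethyl group to reach the hydrogen left on nitrogen, and it argued that this contact would ease the barrier. The forecaster judged the furan oxygen to be a poorer partner for such a contact. The forecaster concluded that the methoxymethyl member would have the lower barrier, and it guessed a figure for the gap.

What follows is electronic energy at ωB97M-V/def2-TZVP on geometries from B3LYP-D3(BJ)/def2-SVP in the gas phase, with each barrier counted from the separated molecules, wherever nothing else is named. The blind forecast that the methoxymethyl member would have the lower barrier does not hold: the barrier in electronic energy above the separated molecules at ωB97M-V/def2-TZVP//B3LYP-D3(BJ)/def2-SVP in the gas phase for the methoxymethyl member, 4.3 kcal/mol, is higher than that for the 3-furyl member, 3.1 kcal/mol. On the size of the gap, the blind forecast of 1.2 kcal/mol for the gap by which the methoxymethyl member would lie below the other, both barriers taken in electronic energy above the separated molecules at ωB97M-V/def2-TZVP//B3LYP-D3(BJ)/def2-SVP in the gas phase, came out 2.4 kcal/mol too large. From member to member, the barrier in electronic energy above the separated molecules at ωB97M-V/def2-TZVP//B3LYP-D3(BJ)/def2-SVP in the gas phase of the 3-furyl member lies 1.2 kcal/mol below that of the methoxymethyl member.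

Now look inside each transition state. By bond order is meant the Wiberg bond order in the IAO basis, at B3LYP-D3(BJ)/def2-SVP. The transition state is central in both members. Begin with H6, the hydrogen that travels from boron to C2. At the transition state of the 3-furyl member, B6-H6 and H6-C2 are about equally far along, and at the transition state of the methoxymethyl member, B6-H6 and H6-C2 are about equally far along. Then comes the other hydrogen, H9, moving from N9 to O3. At the transition state of the 3-furyl member, H6-C2 is further along than H9-N9, and B6-H6 is further along than H9-N9 at the transition state of the 3-furyl member. The methoxymethyl member has its own account of that hydrogen: at the transition state of the methoxymethyl member, H9-N9 is less advanced than B6-H6, and H9-O3 and H9-N9 are about equally far along at the transition state of the methoxymethyl member.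

Set side by side, the two members are about the same in the H9-O3 distance, the H6-C2 distance, the H9-N9 distance, the B6-H6 distance, the mean share of their change in bond order that the four forming and breaking bonds have made and the synchronicity, all at the transition state. For the step as a whole, the reaction energy in electronic energy between the separate, relaxed molecules of the two sides at ωB97M-V/def2-TZVP//B3LYP-D3(BJ)/def2-SVP in the gas phase for the methoxymethyl member, -24.6 kcal/mol, and that for the 3-furyl member, -24.5 kcal/mol, are about the same. One comparison remains: the barrier in electronic energy above the separated molecules at B3LYP-D3(BJ)/def2-SVP in the gas phase for the methoxymethyl member, -4.2 kcal/mol, and that for the 3-furyl member, -3.8 kcal/mol, are about the same.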